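Two bonds have to be made and one broken in `CO[B:6](OC)[CH2:2][CH:7]=[CH2:8].c1csc([CH:5]=[O:9])c1>>CO[B:6](OC)[O:9][C@@H:5](c1cccs1)[CH2:8][CH:7]=[CH2:2]`: C8-C5 and B6-O9 are new bonds, and C2-B6 breaks. In the same step C7-C2 rises to a double bond, while C8-C7 and O9-C5 each drop to a single bond. B6 keeps both of its methoxy groups, and the sulfur-containing ring on C5 stays as drawn. As drawn, from left to right, this step is an allylboration of an aldehyde.

The saddle point of this step and the minima on both sides were optimised at B3LYP-D3(BJ)/def2-SVP in gas phase, and at the saddle point the reacting atoms form a ring of six atoms, a boat. Every other level in this discussion is a single point on those geometries. How high does the barrier stand at each level, and what reaction energy comes with it? How far does each number differ from the one at the geometry's own level?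

Unless something else is named, an energy here is an electronic energy at B3LYP-D3(BJ)/def2-SVP in the gas phase, and a barrier is counted from the separated molecules. The calculation assigns this step a barrier in electronic energy above the separated molecules at B3LYP-D3(BJ)/def2-SVP in the gas phase that comes to 4.4 kcal/mol. The first of the single points gives a barrier in electronic energy above the separated molecules at B3LYP/def2-SVP//B3LYP-D3(BJ)/def2-SVP in the gas phase that comes to 13.8 kcal/mol. The second gives the step a barrier in electronic energy above the separated molecules at B3LYP-D3(BJ)/def2-TZVP//B3LYP-D3(BJ)/def2-SVP in the gas phase that comes to 10.8 kcal/mol. Next comes a barrier in electronic energy above the separated molecules at M06-2X/6-311+G(d,p)//B3LYP-D3(BJ)/def2-SVP in the gas phase that comes to 9.3 kcal/mol. The remaining two single points begin with a barrier in electronic energy above the separated molecules at ωB97X-D/6-311+G(d,p)//B3LYP-D3(BJ)/def2-SVP in the gas phase that comes to 15.1 kcal/mol. The series closes with a barrier in electronic energy above the separated molecules at ωB97X-D/def2-TZVP//B3LYP-D3(BJ)/def2-SVP in the gas phase that comes to 15.3 kcal/mol.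

Now the reaction energies, taken in the same sequence of levels. The step as drawn comes out with a -40.3 kcal/mol reaction energy in electronic energy between the separate, relaxed molecules of the two sides at B3LYP-D3(BJ)/def2-SVP in the gas phase. The first single point returns a -33.5 kcal/mol reaction energy in electronic energy between the separate, relaxed molecules of the two sides at B3LYP/def2-SVP//B3LYP-D3(BJ)/def2-SVP in the gas phase. The second returns a -34.7 kcal/mol reaction energy in electronic energy between the separate, relaxed molecules of the two sides at B3LYP-D3(BJ)/def2-TZVP//B3LYP-D3(BJ)/def2-SVP in the gas phase. The calculation continues with a -41.8 kcal/mol reaction energy in electronic energy between the separate, relaxed molecules of the two sides at M06-2X/6-311+G(d,p)//B3LYP-D3(BJ)/def2-SVP in the gas phase. Then stands a -36.8 kcal/mol reaction energy in electronic energy between the separate, relaxed molecules of the two sides at ωB97X-D/6-311+G(d,p)//B3LYP-D3(BJ)/def2-SVP in the gas phase. The sequence ends on a -36.8 kcal/mol reaction energy in electronic energy between the separate, relaxed molecules of the two sides at ωB97X-D/def2-TZVP//B3LYP-D3(BJ)/def2-SVP in the gas phase.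

Each barrier can now be set against the geometry's own level, with the dispersion term taken on its own. At B3LYP-D3(BJ)/def2-SVP, in electronic energy, the D3(BJ) dispersion term lowers the barrier, counted from the separated molecules, by 9.4 kcal/mol. Turning to the single points, going from B3LYP-D3(BJ)/def2-SVP to B3LYP-D3(BJ)/def2-TZVP//B3LYP-D3(BJ)/def2-SVP, in electronic energy in the gas phase, raises the barrier, counted from the separated molecules, by 6.4 kcal/mol. Next, going from B3LYP-D3(BJ)/def2-SVP to M06-2X/6-311+G(d,p)//B3LYP-D3(BJ)/def2-SVP, in electronic energy in the gas phase, raises the barrier, counted from the separated molecules, by 5.0 kcal/mol. For the two remaining levels, going from B3LYP-D3(BJ)/def2-SVP to ωB97X-D/6-311+G(d,p)//B3LYP-D3(BJ)/def2-SVP, in electronic energy in the gas phase, raises the barrier, counted from the separated molecules, by 10.8 kcal/mol, and going from B3LYP-D3(BJ)/def2-SVP to ωB97X-D/def2-TZVP//B3LYP-D3(BJ)/def2-SVP, in electronic energy in the gas phase, raises the barrier, counted from the separated molecules, by 10.9 kcal/mol.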